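The question is how high the barrier of the step `C[C:6](=[O:4])[N-:9][N+:7]#[C:8]c1ccco1>>C[c:6]1[o:4][c:8](-c2ccco2)[n:7][n:9]1` is, and which numbers can stand for that one barrier.

C8-O4 forms, and no bond in the drawing breaks. C6-O4 is drawn double on the left and single in the ring, N9-C6 is drawn single on the left and double in the ring, and C8-N7 is drawn triple on the left and double in the ring. The negative charge on N9 and the positive charge on N7 are gone from the product, which is neutral as drawn. Its new ring has five members. As drawn, from left to right, this step is a ring closure of an N-acyl nitrile imine to a 1,3,4-oxadiazole.

Three things are open. How high does the saddle point stand above the reactant? How far does that figure move from one kind of energy to the next, and from one level of theory to the next? Where does the step end?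

What follows is electronic energy at ωB97M-V/def2-TZVP on geometries from B3LYP-D3(BJ)/def2-SVP in the gas phase wherever nothing else is named, with each barrier counted from the reactant at its lowest located minimum. The reactant crosses a barrier in electronic energy above the reactant at its lowest located minimum at ωB97M-V/def2-TZVP//B3LYP-D3(BJ)/def2-SVP in the gas phase that comes to 3.4 kcal/mol. This figure is the starting point for the kinds of energy that come next.

Zero-point energy is the next term, and the same saddle point now shows a barrier in electronic energy with zero-point energy above the reactant at its lowest located minimum at ωB97M-V/def2-TZVP//B3LYP-D3(BJ)/def2-SVP in the gas phase that comes to 3.1 kcal/mol. Going from electronic energy to electronic energy with zero-point energy at B3LYP-D3(BJ)/def2-SVP in the gas phase moves the barrier, counted from the reactant at its lowest located minimum, by 0.3 kcal/mol, which counts as about the same. The next kind is enthalpy, and for it the step has a barrier in enthalpy above the reactant at its lowest located minimum at ωB97M-V/def2-TZVP//B3LYP-D3(BJ)/def2-SVP in the gas phase that comes to 2.4 kcal/mol. Going from electronic energy to enthalpy at B3LYP-D3(BJ)/def2-SVP in the gas phase moves the barrier, counted from the reactant at its lowest located minimum, by 1.0 kcal/mol, which counts as about the same.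

Free energy is the next kind. With harmonic vibrations throughout, the calculation arrives at a barrier in free energy (harmonic, 1 atm) above the reactant at its lowest located minimum at ωB97M-V/def2-TZVP//B3LYP-D3(BJ)/def2-SVP in the gas phase that comes to 4.6 kcal/mol. Going from electronic energy to free energy (harmonic, 1 atm) at B3LYP-D3(BJ)/def2-SVP in the gas phase raises the barrier, counted from the reactant at its lowest located minimum, by 1.2 kcal/mol. The treatment of the low modes is the next choice, and with the modes handled after Grimme the saddle point carries a barrier in free energy (low modes after Grimme, 1 atm) above the reactant at its lowest located minimum at ωB97M-V/def2-TZVP//B3LYP-D3(BJ)/def2-SVP in the gas phase that comes to 3.9 kcal/mol. Going from electronic energy to free energy (low modes after Grimme, 1 atm) at B3LYP-D3(BJ)/def2-SVP in the gas phase moves the barrier, counted from the reactant at its lowest located minimum, by 0.5 kcal/mol, which counts as about the same.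

The standard state is the reference concentration at which each dissolved species is counted, and a free energy holds only for that reference. For the harmonic treatment, the step then shows a barrier in free energy (harmonic, 1 M) above the reactant at its lowest located minimum at ωB97M-V/def2-TZVP//B3LYP-D3(BJ)/def2-SVP in the gas phase that comes to 4.6 kcal/mol. The treatment with low modes after Grimme arrives at a barrier in free energy (low modes after Grimme, 1 M) above the reactant at its lowest located minimum at ωB97M-V/def2-TZVP//B3LYP-D3(BJ)/def2-SVP in the gas phase that comes to 3.9 kcal/mol.

Now the kind of energy stays electronic, the geometries stay in place, and only the level of theory is changed. With the saddle point and the minima on both sides kept as optimised at B3LYP-D3(BJ)/def2-SVP, the barrier in electronic energy above the reactant at its lowest located minimum in the gas phase comes to 5.7 kcal/mol at B3LYP-D3(BJ)/def2-SVP, 4.2 kcal/mol at B3LYP/6-31G(d), 6.0 kcal/mol at PBE0-D3(BJ)/def2-SVP, 4.7 kcal/mol at PBE0-D3(BJ)/def2-TZVP and 3.4 kcal/mol at ωB97M-V/def2-TZVP. Each of these can be set against the level of the geometries themselves. Set against B3LYP-D3(BJ)/def2-SVP, B3LYP/6-31G(d)//B3LYP-D3(BJ)/def2-SVP lowers the barrier, counted from the reactant at its lowest located minimum, by 1.5 kcal/mol, both in electronic energy in the gas phase. Set against B3LYP-D3(BJ)/def2-SVP, PBE0-D3(BJ)/def2-SVP//B3LYP-D3(BJ)/def2-SVP moves the barrier, counted from the reactant at its lowest located minimum, by 0.3 kcal/mol, which counts as about the same, both in electronic energy in the gas phase. Set against B3LYP-D3(BJ)/def2-SVP, PBE0-D3(BJ)/def2-TZVP//B3LYP-D3(BJ)/def2-SVP moves the barrier, counted from the reactant at its lowest located minimum, by 1.0 kcal/mol, which counts as about the same, both in electronic energy in the gas phase.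

What remains is where the step leads. The step has a -32.0 kcal/mol reaction energy in electronic energy between the minima at the two ends of the path at B3LYP-D3(BJ)/def2-SVP in the gas phase. The ring closure shows a -41.8 kcal/mol reaction energy in electronic energy between the minima at the two ends of the path at ωB97M-V/def2-TZVP//B3LYP-D3(BJ)/def2-SVP in the gas phase.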